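At the reactant end of the path every bond still stands as drawn on the left of this scheme: `[Cl:6][C:9][Cl:8].CCOC(C)(C)[C:7]#[CH:3]>>CCOC(C)(C)[C:7]1=[CH:3][C@@:9]1([Cl:6])[Cl:8]`. As drawn, from left to right, this step is an addition of a singlet carbene to an alkyne (a cyclopropene forms).

Take the left side the way a bench chemist takes any pair of reagents, one molecule at a time. One partner is a single carbon, C9, with two chlorine atoms on it, Cl6 and Cl8, so C9 has just two bonds as drawn. The other partner is a terminal alkyne, and its triple bond runs between C3 and C7. C3 is the end of the chain and carries one hydrogen. C7 is the inner alkyne carbon, and it carries a saturated carbon with no hydrogen on it. That saturated carbon bears two methyl groups and an ethoxy group, so the ether oxygen and both methyl groups stand one carbon away from C7. The two ends of the triple bond therefore differ: a hydrogen on C3, a substituted carbon on C7.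

Now the right side. Every atom of the left side is there again, in one molecule. Two bonds form, C9-C3 and C9-C7, and both of them end on the carbon that carried the two chlorine atoms from the start. C3-C7 is drawn as a triple bond on the left and as a double bond on the right. Cl6 and Cl8 sit on C9 on both sides of the scheme, each drawn with a single bond. C3, C7 and C9 make up a three-membered ring in the product, with the double bond between C3 and C7. C9 has four bonds there: to C3, to C7, to Cl6 and to Cl8. C3 keeps its hydrogen and C7 keeps its saturated carbon, and the ethoxy group and the two methyl groups are drawn unchanged. The new ring therefore carries two chlorine atoms on one corner, a hydrogen on the next and the substituted carbon on the third.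

Counted from the complex of the two partners, the energies are electronic, at B3LYP-D3(BJ)/def2-SVP in the gas phase; how far a bond has come is measured by the share made of its change in Wiberg bond order from end to end of the path. 4.1 kcal/mol up to the saddle point, -69.3 kcal/mol from end to end of the path. The saddle point has C9-C3 at 2.56 Å (bond order 0.26) and C9-C7 at 2.19 Å (bond order 0.26). There the two forming bonds have come 26% of their way on the mean; in its class, 141 steps computed alike, the median is 26% and eight of ten lie between 19% and 36%: this step lies inside that span. These steps split at their median reaction energy, -64.2 kcal/mol: the more downhill half has its saddle points at a median of 25%, the other half at 31%: in this class the bonds have come less far at the saddle points of the more downhill steps; this step is of the more downhill half. Three classes, computed alike and ordered by their median reaction energies, each with that median and, behind it, the median of how far the bonds have come at its saddle points: this step's own class, 141 steps: -64.2 kcal/mol, 26%; 70 steps of the kind a 1,3-dipolar cycloaddition of a nitrone to an imine: -11.9 kcal/mol, 44%; 376 steps of the kind a [1,7]-sigmatropic hydrogen shift: -0.7 kcal/mol, 50%. Eight of ten or more of the steps of this step's class keep within 10 points of its median; allow for as much on a next step of the class; less far the more downhill that next step is.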